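A sulfonyl group sits in the ring of `CO[C:10]1=[CH:9][CH:5]=[CH:3][CH2:7][S:6](=O)(=O)[CH2:8]1`: its sulfur, S6, carries two oxygen atoms and is bonded to the two reacting carbons, C7 and C8, both methylene groups. C7 is also bonded to C3, one end of the C3-C5 double bond. C8 is also bonded to C10, which carries a methoxy group and is one end of the C9-C10 double bond. A single bond, C5-C9, joins these two double bonds, and C3, C5 and C9 each bear one hydrogen. The ring has seven members, with S6 as its one atom other than carbon. The reaction as drawn is `CO[C:10]1=[CH:9][CH:5]=[CH:3][CH2:7][S:6](=O)(=O)[CH2:8]1>>CO[C:10](/[CH:9]=[CH:5]\[CH:3]=[CH2:7])=[CH2:8].O=[S:6]=O`. The step drawn here, read from left to right, is a cheletropic loss of sulfur dioxide from a 2,7-dihydrothiepine 1,1-dioxide to a hexa-1,3,5-triene whose middle double bond is cis along the chain. C7-S6 and C8-S6 break, which opens the ring and gives sulfur dioxide, `O=[S:6]=O`, from S6 and its two oxygen atoms. C7-C3, C5-C9 and C10-C8 each rises to a double bond, and C3-C5 and C9-C10 each drops to a single bond. In `[CH2:7]=[CH:3]/[CH:5]=[CH:9]\[C:10](=[CH2:8])OC`, an open chain of six carbons, C7 and C8 are terminal methylene carbons. Measured from the reactant at its lowest located minimum, the two barriers share one level, B3LYP-D3(BJ)/def2-SVP in the gas phase, which also gave geometries and harmonic frequencies; in this class one molecule passes through the saddle point. The zero-point energy is the vibrational energy left at absolute zero; the saddle point's share less the starting point's is added to the electronic barrier. This step's barrier: 17.4 kcal/mol in electronic energy, 15.2 kcal/mol with zero-point energy; the correction is -2.2 kcal/mol. 109 steps counted for the class: a median correction of -2.7 kcal/mol, four in five between -3.0 kcal/mol and -2.5 kcal/mol; this step's correction lies over that range. To estimate a further step of this class, take 2.7 kcal/mol off its electronic barrier and expect to be within 0.3 kcal/mol, as for at least four in five counted steps. Applied here the rule yields 14.7 kcal/mol, the calculation 15.2 kcal/mol; that leaves 0.5 kcal/mol, which is outside the margin. On the same geometries the more reliable ωB97M-V/def2-TZVP gives this step an electronic barrier of 34.6 kcal/mol.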